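Azide plus alkyne: the forecaster thought of a thermal cycloaddition. I start there and read the drawing before anything else. Partner A is `[N-:8]=[N+:2]=[N:5]c1ccc(C(F)(F)F)cc1`, which bears N2, N5 and N8, and partner B is `C[C:4]#[C:7]Br`, which bears C4 and C7. The aryl ring of partner A carries a trifluoromethyl group opposite the azide. N5 is bonded to that ring, N2 stands in the middle of the azide, and N8 is the terminal nitrogen. In partner B, C4 carries the methyl group and C7 carries the bromine. The product holds a five-membered ring. Its ring atoms are N5, N2, N8, C7 and C4. Two bonds must form, N5-C4 and N8-C7. I commit to that reading and move on.

Now the forecaster's reasoning, step by step. The forecaster mistook the terminal nitrogen N8 for the more nucleophilic end, which in an azide is the substituted nitrogen, here N5. It judged C7 to be the more electrophilic alkyne carbon. On that reasoning, N8-C7 should be the shorter forming bond, and N5-C4 should be the longer. The forecaster expected a mild difference between them. The forecaster thought the uncatalysed reaction would be sluggish. It argued that bending the linear azide and the alkyne would be costly. It also reasoned that the alkyne lacked a strong electron-withdrawing group. It expected a strongly exothermic step. It concluded that the transition state should be early and that both forming bonds should be long.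

That settles what I have to check, so I go to the saddle point, one bond at a time. The optimised structure has N5-C4 at 2.30 Å at the transition state. The forecast of 2.30 Å for N5-C4 was exactly right, which counts as a hit. I turn to the terminal nitrogen and its new bond, with N8-C7 at 2.13 Å. The forecast of 2.18 Å for N8-C7 was 0.05 Å too long, which counts as a hit. N8-C7 at the transition state, 2.13 Å, is shorter than N5-C4, 2.30 Å. Where do these two bonds end up? The ring closes with N5-C4 at 1.37 Å at the product end of the path and N8-C7 at 1.35 Å.

Lengths are one measure, and I want a second one. For what comes next, the bond orders are of Wiberg's kind, in the IAO basis and the charges are IAO charges, at B3LYP-D3(BJ)/def2-SVP. The saddle point carries an N5-C4 bond order of 0.23 at the transition state and an N8-C7 bond order of 0.31. The old multiple bonds stand at a C4-C7 bond order of 2.44 and an N2-N8 bond order of 2.14. N5-C4 has made 19% of its change in bond order, and N8-C7 has made 23% of its change in bond order. At the transition state, N8-C7 and N5-C4 are about equally far along. On average the two forming bonds stand at 21% of their change in bond order at the transition state. The blind forecast that the transition state would be early holds: the saddle point is early.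

I am done with geometry, and energies come next. Energies are given in electronic energy at ωB97M-V/def2-TZVP//B3LYP-D3(BJ)/def2-SVP in the gas phase, unless something else is named, and a barrier is counted from the complex of the two partners. What does it cost to bend each partner into its shape at the saddle point? The electronic distortion energy of partner B at B3LYP-D3(BJ)/def2-SVP in the gas phase, 11.4 kcal/mol, is smaller than that of partner A, 18.2 kcal/mol. Against that cost stands an electronic interaction energy of -13.4 kcal/mol between the two distorted partners at the transition state at B3LYP-D3(BJ)/def2-SVP in the gas phase. Which frontier pair lies closer? The gap from the HOMO of partner B to the LUMO of partner A at B3LYP-D3(BJ)/def2-SVP, 5.3 eV, is smaller than the gap from the HOMO of partner A to the LUMO of partner B at B3LYP-D3(BJ)/def2-SVP, 7.2 eV. And where does the charge go? Partner B has given up 0.03 e of charge at the transition state, and partner A has taken up 0.03 e of charge at the transition state.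

Two questions remain, and the first is the shape of the path. The path runs in one stage. Over the whole step the calculation gives a reaction energy of -68.0 kcal/mol in electronic energy between the minima at the two ends of the path at ωB97M-V/def2-TZVP//B3LYP-D3(BJ)/def2-SVP in the gas phase. The last question is the climb from the complex, and I take it across the methods. The barrier in electronic energy above the complex of the two partners in the gas phase, always with the saddle point and the minima on both sides as optimised at B3LYP-D3(BJ)/def2-SVP, comes to 23.9 kcal/mol at B3LYP-D3(BJ)/def2-SVP, 22.0 kcal/mol at B3LYP-D3(BJ)/6-31G(d), 26.4 kcal/mol at M06-2X/6-31G(d), 28.6 kcal/mol at ωB97X-D/def2-TZVP and 26.9 kcal/mol at ωB97M-V/def2-TZVP. The blind forecast of 24.5 kcal/mol for the barrier in electronic energy above the complex of the two partners at ωB97M-V/def2-TZVP//B3LYP-D3(BJ)/def2-SVP in the gas phase was 2.4 kcal/mol too low.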